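In the step `C[C:5](=O)[N:9](C)/[CH:7]=[C:6](\C)O>>C[C:5](=O)[C@H:7]1[C@:6](C)(O)[N:9]1C`, the reactant carries an acetyl group on N9, with C5 as its carbonyl carbon. N9 also bears a methyl group and is joined to C7. C7 is double-bonded to C6, and C6 bears a methyl group and a hydroxyl group. In the same step C5-C7 forms, N9-C6 forms, N9-C5 breaks and C6-C7 drops to a single bond. A three-membered ring of N9, C6 and C7 therefore closes, and the acetyl group moves from N9 to C7.

The forecaster reasoned that C7 would be rich in electron density through the hydroxyl group and the lone pair on N9 (a mistake about that lone pair, whose donation into the alkene enriches C6, not C7), and that C5 would be the electrophilic partner. From this the forecaster concluded that C5-C7 should change earlier than N9-C5. A path in two stages should follow, an addition and then a cleavage with ring closure. To the forecaster the transition state would be late. The forecaster reasoned that closing a three-membered ring and losing the conjugation of the amide and the enol would cost energy, and that these costs would appear in the barrier.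

The level is B3LYP-D3(BJ)/def2-SVP in the gas phase and the energies are given in electronic energy, unless something else is named; a barrier is counted from the minimum at the reactant end of the path. The bond orders are of Wiberg's kind, in the IAO basis. Watching C5, C7 and N9, one finds that at 2% of the stretch of the path in which the bonds change the electronic energy at B3LYP-D3(BJ)/def2-SVP in the gas phase is 60.4 kcal/mol above the minimum at the reactant end of the path, with C5-C7 at 2.50 Å (bond order 0.02), N9-C6 at 2.11 Å (0.13), N9-C5 at 1.38 Å (1.11).

The calculation gives a barrier of 81.5 kcal/mol in electronic energy above the minimum at the reactant end of the path at B3LYP-D3(BJ)/def2-SVP in the gas phase. Recomputed energies on the same structures give a barrier of 76.9 kcal/mol in electronic energy above the minimum at the reactant end of the path at ωB97M-V/def2-TZVP//B3LYP-D3(BJ)/def2-SVP in the gas phase. The blind forecast of 48.0 kcal/mol for the barrier in electronic energy above the minimum at the reactant end of the path at B3LYP-D3(BJ)/def2-SVP in the gas phase was 33.5 kcal/mol too low.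

Where does the transition state lie? The transition state comes at 65% of the stretch of the path in which the bonds change. The blind forecast that the transition state would be late does not hold: judged by how far the bond changes have come, the transition state is central.

Do the bonds change together or one after the other? Along the path N9-C6 changes before N9-C5, and along the path C5-C7 lags behind N9-C6. For the pair C5-C7 and N9-C5, the blind forecast that C5-C7 would change before N9-C5 along the path has the numbers leaning its way: they put C5-C7 ahead, though not by enough on every measure for a firm call. The forecast that the path would run in two stages does not hold: the path has a single stage.

Turning to N9-C5 and C5-C7 once more, at 74% of the stretch of the path in which the bonds change the electronic energy at B3LYP-D3(BJ)/def2-SVP in the gas phase is 78.8 kcal/mol above the minimum at the reactant end of the path, with C5-C7 at 1.74 Å (bond order 0.64), N9-C6 at 1.51 Å (0.82), N9-C5 at 1.56 Å (0.68). The point at 74% of that stretch is not the path's end: its energy stands 51.3 kcal/mol above the minimum at the product end of the path. The step has a reaction energy in electronic energy between the minima at the two ends of the path at B3LYP-D3(BJ)/def2-SVP in the gas phase that comes to 27.5 kcal/mol.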